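Which bonds have to be broken and made in `COc1ccc([C:4]2=[CH:1][C@H:2](C)[S:5](=O)(=O)[CH2:9]2)cc1>>COc1ccc([C:4](/[CH:1]=[CH:2]\C)=[CH2:9])cc1.O=[S:5]=O`?

The step drawn here, read from left to right, is a cheletropic loss of sulfur dioxide from a 3-sulfolene to a diene.

Which bonds are gone on the product side? The two bonds to S5: C2-S5 breaks and C9-S5 breaks. S5 ends with no bond to carbon.

Does any new bond join two atoms that were unbonded on the left? None does. Every change among the carbons lies between atoms already joined in the reactant. C2-C1 rises to a double bond, C4-C9 rises to a double bond, and C1-C4 drops to a single bond.

What stands on the left? One molecule, a five-membered ring of four carbons and one sulfur, with the sulfur in a sulfonyl group.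

What stands on the right? Two molecules. One is sulfur dioxide, which is S5 with its two oxygens. The other is an open-chain diene whose four-carbon backbone runs C9, C4, C1, C2.

What sits at the reacting atoms? C4 carries a para-methoxyphenyl group, and on the right this group stands on an inner carbon of the diene. C2 carries a methyl group and is drawn as a stereocentre of one defined configuration on the left. On the right that stereocentre is gone, and the double bond C2-C1 is drawn cis, with the methyl group and C4 on the same side. C9 is a methylene carbon, the terminal carbon of the diene on the right.

A reaction energy here is the product side's energy less the reactant side's, taken between the separate, relaxed molecules of the two sides; geometries, harmonic frequencies and energies are all computed at B3LYP-D3(BJ)/def2-SVP in the gas phase; throughout this class one molecule becomes two; 298.15 K, every species an ideal gas at 1 atm. A correction of -16.6 kcal/mol leads from this step's reaction energy of 13.2 kcal/mol in electronic energy to -3.4 kcal/mol in free energy. -14.1 kcal/mol is the entropy term by itself: splitting one molecule into two trades vibration for translation and rotation; zero-point energy and thermal enthalpy make up the other -2.5 kcal/mol of the correction. Whatever the class, over 8,144 computed steps in which one molecule becomes two, the largest with 24 non-hydrogen atoms, the median of the corrections is -15.1 kcal/mol and four in five fall between -17.1 kcal/mol and -13.3 kcal/mol; so a step of no known class is estimated by its electronic reaction energy less 15.1 kcal/mol, with 2.0 kcal/mol as the margin. That margin comes from the steps counted, most of which lose a small molecule, and does not hold for every class: many steps that split a molecule take off about 18 kcal/mol. -16.5 kcal/mol is the median correction of 493 counted steps of this one class; four in five of them lie from -17.4 kcal/mol to -15.9 kcal/mol; the step told here stands inside that range. Knowing the class sharpens the estimate: take 16.5 kcal/mol off the electronic reaction energy of a further step to reach the one in free energy, margin 0.9 kcal/mol (how far that range reaches from its median); what the margin covers is the correction's spread, not the error of a reaction energy. For this step the count of molecules alone leads to -1.9 kcal/mol, the calculation to -3.4 kcal/mol: a gap of 1.5 kcal/mol, inside the count's margin of 2.0 kcal/mol. With the class's median instead, 13.2 kcal/mol less 16.5 kcal/mol makes -3.3 kcal/mol, 0.1 kcal/mol away from the computed -3.4 kcal/mol, inside the class's margin of 0.9 kcal/mol; of the two the class's rule lands nearer. B3LYP-D3(BJ)/def2-SVP puts this step's electronic reaction energy too low: on the same geometries ωB97M-V/def2-TZVP gives +21.2 kcal/mol. In free energy that makes +4.6 kcal/mol, which is uphill, not downhill.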